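`C/[CH:2]=[N+:4](/C)[O-:1].CC(=O)N(C)C[C:7]#[CH:8]`

Two new bonds, C2-C8 and O1-C7, have to be made in `C/[CH:2]=[N+:4](/C)[O-:1].CC(=O)N(C)C[C:7]#[CH:8]>>CC(=O)N(C)C[C:7]1=[CH:8][C@H:2](C)[N:4](C)[O:1]1`. C2-N4 drops to a single bond, and C8-C7 drops to a double bond. In the drawn product `CC(=O)N(C)C[C:7]1=[CH:8][C@H:2](C)[N:4](C)[O:1]1`, O1, N4, C2, C8 and C7 make up a ring of five atoms. C2 and N4 each keep their methyl group, C8 carries one hydrogen, and C7 carries the methylene arm bound to the amide nitrogen. At the transition state the reacting atoms form a ring of five atoms. As drawn, from left to right, this step is a 1,3-dipolar cycloaddition of a nitrone to an alkyne.

What does a sceptic have to know before accepting any height for this saddle point? How high does it stand, measured from what, and by which method? A barrier is a difference, and a difference has two ends, so both ends need naming. The structures say which atoms meet; a height has to come from the calculation. The setting, unless another is named: electronic energy, ωB97M-V/def2-TZVP//B3LYP-D3(BJ)/def2-SVP, the gas phase, with a barrier measured from the separated molecules. On those terms the calculation finds a barrier that comes to 11.4 kcal/mol above the separated molecules, in electronic energy at ωB97M-V/def2-TZVP//B3LYP-D3(BJ)/def2-SVP in the gas phase.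

Is that the one count to quote? Two partners can also be counted from the complex they form, and that minimum at the reactant end of the path is a starting point of its own. Measured from there, the step has a barrier that comes to 18.6 kcal/mol above the complex of the two partners, in electronic energy at ωB97M-V/def2-TZVP//B3LYP-D3(BJ)/def2-SVP in the gas phase. How far apart do the two zeros lie on the geometry's own level? Counted from the complex of the two partners the barrier in electronic energy at B3LYP-D3(BJ)/def2-SVP in the gas phase is 10.5 kcal/mol higher than counted from the separated molecules. One caution: in a basis of this size each partner borrows the other's basis functions once the two are close, which lowers the complex and the transition state by a few kcal/mol against the separated molecules (basis-set superposition).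

Next comes the method: if the structures stay fixed, what does the number do when the energy evaluation alone changes? One set of structures, the saddle point and the minima on both sides as optimised at B3LYP-D3(BJ)/def2-SVP, gives a barrier in electronic energy above the separated molecules in the gas phase of 6.3 kcal/mol at B3LYP-D3(BJ)/def2-SVP, 12.6 kcal/mol at B3LYP/6-31G(d), 5.4 kcal/mol at B3LYP-D3(BJ)/6-31G(d) and 11.4 kcal/mol at ωB97M-V/def2-TZVP. Each shift needs checking against the level at which the geometries were optimised. From B3LYP-D3(BJ)/def2-SVP to B3LYP/6-31G(d)//B3LYP-D3(BJ)/def2-SVP the barrier, counted from the separated molecules, rises by 6.3 kcal/mol; both barriers are in electronic energy in the gas phase. From B3LYP-D3(BJ)/def2-SVP to B3LYP-D3(BJ)/6-31G(d)//B3LYP-D3(BJ)/def2-SVP the barrier, counted from the separated molecules, moves by 0.9 kcal/mol: the two values count as about the same; both barriers are in electronic energy in the gas phase.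

The last open question concerns the medium. What happens to the count from the separated molecules once a continuum surrounds them? The barrier, counted from the separated molecules, rises by 4.5 kcal/mol on the way from the gas phase into a conductor-like polarizable continuum model of acetonitrile, at B3LYP-D3(BJ)/def2-SVP, in electronic energy, and the barrier, counted from the separated molecules, rises by 4.0 kcal/mol on the way from the gas phase into the SMD (solvation model based on density) continuum model of acetonitrile, at B3LYP-D3(BJ)/def2-SVP, in electronic energy. The second medium gets the same pair of models. The barrier, counted from the separated molecules, rises by 2.4 kcal/mol on the way from the gas phase into a conductor-like polarizable continuum model of toluene, at B3LYP-D3(BJ)/def2-SVP, in electronic energy, and the barrier, counted from the separated molecules, rises by 2.3 kcal/mol on the way from the gas phase into the SMD (solvation model based on density) continuum model of toluene, at B3LYP-D3(BJ)/def2-SVP, in electronic energy.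

Where does the step end? The path stops at the minimum that holds the finished ring. The step shows a -41.2 kcal/mol reaction energy between the minima at the two ends of the path, in electronic energy at B3LYP-D3(BJ)/def2-SVP in the gas phase. It also shows a -44.9 kcal/mol reaction energy between the minima at the two ends of the path, in electronic energy at ωB97M-V/def2-TZVP//B3LYP-D3(BJ)/def2-SVP in the gas phase.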